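`CC(=O)O[C@@H:9](C)[C:1](=O)[CH:2]=[N+:6]=[N-:8]`

C9-C2 forms, C9-C1 breaks and C2-N6 breaks in this drawn step: `CC(=O)O[C@@H:9](C)[C:1](=O)[CH:2]=[N+:6]=[N-:8]>>CC(=O)O[C@@H:9](C)[CH:2]=[C:1]=O.[N:6]#[N:8]`. The step drawn here, read from left to right, is a Wolff rearrangement.

The reactant `CC(=O)O[C@@H:9](C)[C:1](=O)[CH:2]=[N+:6]=[N-:8]` is one molecule, a diazo ketone, and its reacting atoms are linked in the chain C9, C1, C2, N6, N8. C1 is the ketone carbon: it holds a double bond to its oxygen and single bonds to C9 and C2. C2 carries one hydrogen and a double bond to N6. N6 bears the formal positive charge, and the terminal atom N8 bears the formal negative charge. C9 is a stereocentre with four different neighbours: the oxygen of an acetoxy group, a methyl group, one hydrogen, and C1. The acetate part of the acetoxy group has no bond on the list of changes, and neither does the methyl group on C9.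

In this one step C9 exchanges its carbon partner. C9-C1 breaks and C9-C2 forms, while the oxygen, the methyl group and the hydrogen stay on C9, which is drawn as a stereocentre on both sides, with C2 in the position that C1 held among its neighbours. C2-N6 breaks as well, which separates the two nitrogen atoms from the carbon skeleton, and one molecule gives two. The larger product, `CC(=O)O[C@@H:9](C)[CH:2]=[C:1]=O`, is a ketene: new in it is the double bond C1-C2, beside the double bond from C1 to oxygen, and C2 now bears C9 and its hydrogen. The other product is dinitrogen, `[N:6]#[N:8]`, in which N6-N8 is a triple bond and both formal charges are gone.

B3LYP-D3(BJ)/def2-SVP for energies, geometries and harmonic frequencies alike, an ideal gas at 298.15 K and 1 atm; in this class one molecule passes through the saddle point, and barriers count from the reactant at its lowest located minimum. From electronic to Gibbs free energy a barrier adds three changes: zero-point energy, thermal enthalpy, and entropy times minus the temperature. 49.4 kcal/mol in electronic energy, 43.3 kcal/mol in free energy: a correction of -6.1 kcal/mol. One molecule keeps its translation and nearly all its rotation: the entropy term alone comes to -2.8 kcal/mol. In the 104 reactions counted for this class the median correction is -4.9 kcal/mol, four in five from -5.6 kcal/mol to -3.6 kcal/mol; here it lies under that range. Taking 4.9 kcal/mol off the electronic barrier of each of these reactions gave the one in free energy to within 1.3 kcal/mol in at least four cases in five: the margin to keep. What the median correction gives here, 44.5 kcal/mol, misses the computed 43.3 kcal/mol by 1.2 kcal/mol: inside the margin; the margin is the longer of that range's two sides from the median, so a reaction beyond the end nearer the median can still lie inside it. B3LYP-D3(BJ)/def2-SVP puts this step's electronic barrier too high: on the same geometries ωB97M-V/def2-TZVP gives 39.7 kcal/mol.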